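`COC(=O)[N-:3]/[N+:6](C)=[N:7]/C.C[CH:4]=[CH2:2]`

The bonds of this step change in a ring of five atoms at the saddle point, N3, N6, N7, C4 and C2, and that saddle point is exo, with methyl as the reference group. The reaction as drawn is `COC(=O)[N-:3]/[N+:6](C)=[N:7]/C.C[CH:4]=[CH2:2]>>COC(=O)[N:3]1[N:6](C)[N:7](C)[C@@H:4](C)[CH2:2]1`. As drawn, from left to right, this step is a 1,3-dipolar cycloaddition of an azimine to an alkene. The azimine `C/[N:7]=[N+:6](\C)[N-:3]C(=O)OC` is an open chain of three nitrogens. N3 at one end carries a methoxycarbonyl group and a formal negative charge. N6 in the middle carries a methyl group and a formal positive charge. N7 at the other end carries a methyl group and is double-bonded to N6. The alkene `[CH2:2]=[CH:4]C` is propene: C4 carries a methyl group and one hydrogen, C2 is the methylene end, and the two share a double bond. Two bonds form: N7-C4 joins one end of the chain to the methyl-bearing alkene carbon, and N3-C2 joins the other end to the methylene carbon. C4-C2 drops to a single bond, and N7-N6 drops to a single bond. In the product `COC(=O)[N:3]1[CH2:2][C@H:4](C)[N:7](C)[N:6]1C`, a neutral ring of five atoms, N3 bears the methoxycarbonyl group and C2, N7 bears its methyl group and C4, and C4 is a stereocentre. One level throughout, B3LYP-D3(BJ)/def2-SVP, gas phase, geometries and harmonic frequencies included; in this class two molecules meet at the saddle point; each barrier is taken from the separated molecules. Vibrations keep half a quantum each even at absolute zero: the zero-point energy; its change on the way to the saddle point goes into the barrier. A correction of +1.6 kcal/mol leads from this step's barrier of 5.2 kcal/mol in electronic energy to 6.8 kcal/mol with zero-point energy. Counted over 198 of the class's steps, the correction has a median of +1.6 kcal/mol; the middle four fifths reach from +1.2 kcal/mol to +2.0 kcal/mol; the step told here lies inside that range. With only the electronic barrier of a further step in hand: add 1.6 kcal/mol, keep 0.4 kcal/mol as margin; at least four of five counted steps lay inside. Applied here the rule yields 6.8 kcal/mol, the calculation 6.8 kcal/mol; that leaves 0.0 kcal/mol, which is inside the margin.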